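Let us put the step on the board and stand back from it for a moment: `COc1cccc(/[CH:8]=[N+:7](/C)[O-:5])c1.C[C:4]#[CH:9]>>COc1cccc([C@H:8]2[N:7](C)[O:5][C:4](C)=[CH:9]2)c1`.

The forecaster reasoned that the methyl group on C4 would push electron density toward the terminal carbon C9. It concluded that C9 would be the end reaching out to C8. We should read the drawing with some care before going on with that thought.

The step drawn here, read from left to right, is a 1,3-dipolar cycloaddition of a nitrone to an alkyne. Partner A is `COc1cccc(/[CH:8]=[N+:7](/C)[O-:5])c1`, which bears O5, N7 and C8, and partner B is `[CH:9]#[C:4]C`, which bears C4 and C9.

Here is what the drawing itself tells us. C8 carries the methoxyphenyl ring and a hydrogen, N7 carries a methyl group and the formal positive charge, and O5 carries the formal negative charge. In the alkyne, C4 bears the methyl group and C9 bears a hydrogen. Two bonds form, C8-C9 and O5-C4, and these close a five-membered ring made of C8, N7, O5, C4 and C9. C8-N7 drops to a single bond, and the triple bond C9-C4 appears as a double bond in the product.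

Back to the forecaster and the two forming bonds. It reasoned that the small electron-rich oxygen O5 would take the substituted carbon C4. It argued that C8 would be the electrophilic end of the dipole and that C9 would be the richer alkyne carbon. From this it expected C8-C9 to be clearly the shorter forming bond, and it expected O5-C4 to remain long.

What about the height of the climb? The forecaster judged that the methoxyphenyl group would make the dipole slightly less reactive by delocalising it. It reasoned that the small unpolarised alkyne would keep the barrier in the range of unactivated alkynes adding to aryl nitrones.

And the look of the transition state? The forecaster expected a clearly downhill step and a ring that costs little, and it concluded that the transition state would be central.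

Now we turn to the calculation, and the shape of the path comes before anything else: the path runs in one stage. At the transition state the reacting atoms form a ring of five.

On the carbon-carbon side, the optimised structure has C8-C9 measuring 2.17 Å at the transition state. The forecast of 2.15 Å for C8-C9 turned out 0.02 Å too short, which counts as a hit.

The carbon-oxygen side comes next, with O5-C4 measuring 2.11 Å. The forecast of 2.35 Å for O5-C4 turned out 0.24 Å too long.

For scale, we write beside these C8-C9 measuring 1.51 Å at the product end of the path and O5-C4 measuring 1.37 Å.

Energies go on the board from here, with one convention for all of them: unless the sentence names something else, read every energy as electronic energy at ωB97M-V/def2-TZVP on geometries from B3LYP-D3(BJ)/def2-SVP in the gas phase and every barrier as measured from the separated molecules.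

We draw the frontier levels of the partners. Partner A shows the HOMO of partner A at -5.6 eV at B3LYP-D3(BJ)/def2-SVP and the LUMO of partner A at -1.5 eV at B3LYP-D3(BJ)/def2-SVP. Partner B shows the HOMO of partner B at -7.3 eV at B3LYP-D3(BJ)/def2-SVP and the LUMO of partner B at 1.3 eV at B3LYP-D3(BJ)/def2-SVP. Across the pair, the gap from the HOMO of partner A to the LUMO of partner B at B3LYP-D3(BJ)/def2-SVP, 6.9 eV, is larger than the gap from the HOMO of partner B to the LUMO of partner A at B3LYP-D3(BJ)/def2-SVP, 5.8 eV.

What does it cost to bend the partners into place? The electronic distortion energy of partner A at B3LYP-D3(BJ)/def2-SVP in the gas phase, 16.6 kcal/mol, is larger than that of partner B, 11.0 kcal/mol. Opposite those two costs we write an electronic interaction energy of -15.7 kcal/mol between the two distorted partners at the transition state at B3LYP-D3(BJ)/def2-SVP in the gas phase.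

For the whole step, the calculation reaches a reaction energy of -46.9 kcal/mol in electronic energy between the separate, relaxed molecules of the two sides at ωB97M-V/def2-TZVP//B3LYP-D3(BJ)/def2-SVP in the gas phase.

We write two barriers on the board, and the opening entry is a 12.0 kcal/mol barrier in electronic energy above the separated molecules at B3LYP-D3(BJ)/def2-SVP in the gas phase. The second entry is a 15.9 kcal/mol barrier in electronic energy above the separated molecules at ωB97M-V/def2-TZVP//B3LYP-D3(BJ)/def2-SVP in the gas phase. The blind forecast of 16.0 kcal/mol for the barrier in electronic energy above the separated molecules at ωB97M-V/def2-TZVP//B3LYP-D3(BJ)/def2-SVP in the gas phase turned out 0.1 kcal/mol too high, which counts as a hit.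

That leaves the question of how far the bonds have come. Bond orders are Wiberg bond orders in the IAO basis, at B3LYP-D3(BJ)/def2-SVP. The saddle point shows C8-C9 with a bond order of 0.35 at the transition state and O5-C4 with a bond order of 0.31. Around the ring we read C8-N7 with a bond order of 1.32, C9-C4 with a bond order of 2.46 and N7-O5 with a bond order of 1.20.

Counted as progress, C8-C9 has covered 36% of the way to its product bond order, and O5-C4 has covered 30% of the way to its product bond order. The two forming bonds have made 33% of their change in bond order on average. The blind forecast that the transition state would be central does not hold: this is an early transition state.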